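`CC(=O)/[CH:5]=[N+:2](\C)[CH2-:8].C[CH:9]=[CH2:1]`

The bonds to be made and broken are read off the labelled reaction, whose reacting carbons are C5, C1, C8 and C9: `CC(=O)/[CH:5]=[N+:2](\C)[CH2-:8].C[CH:9]=[CH2:1]>>CC(=O)[C@H:5]1[N:2](C)[CH2:8][C@H:9](C)[CH2:1]1`. On the left stand the azomethine ylide `[CH2-]/[N+](C)=C/C(C)=O` and the alkene `C=CC`, and on the right stands the product `CC(=O)[C@@H]1C[C@@H](C)CN1C`. As drawn, from left to right, this step is a 1,3-dipolar cycloaddition of an azomethine ylide to an alkene.

Which bonds form? There are two. C5-C1 forms between the acetyl-bearing carbon of the ylide and the methylene end of the alkene. C8-C9 forms between the methylene carbon of the ylide and the methyl-bearing carbon of the alkene.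

What gives way on the alkene? C1-C9 is a double bond in the reactant, and it drops to a single bond in the product, as does N2-C5 on the ylide. No atom leaves either molecule: every atom of the two reactants stands in the product.

What does the ylide carry at its reacting atoms? C5 holds one hydrogen and an acetyl group, attached through the carbonyl carbon. N2 stands in the middle of the three-atom unit, with a formal positive charge and a methyl group of its own. It is drawn with a double bond to C5 and a single bond to C8. C8 is a plain methylene carbon with two hydrogens, and it is drawn with the formal negative charge.

And the alkene? C1 is its methylene end, with two hydrogens and no other group. C9 holds one hydrogen and a methyl group.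

What comes out? The product holds a five-membered ring, with C5, C1, C9, C8 and N2 in that order around it. The acetyl group stays on C5, the methyl group on N2, and the other methyl group on C9. C1 and C8 are ring methylene carbons. N2 is a neutral ring nitrogen, and the product bears no formal charges. C5 and C9 are drawn as stereocentres.

Which form of the transition state is treated here? It is the exo one, with the acetyl carbonyl group s-cis to the N2-C5 double bond. How far along its path does that saddle point lie, and where does it stand among the steps of its class?

Counted from the complex of the two partners, the energies are electronic, at B3LYP-D3(BJ)/def2-SVP in the gas phase; how far a bond has come is measured by the share made of its change in Wiberg bond order from end to end of the path. This step's barrier is 6.5 kcal/mol and its reaction energy -41.6 kcal/mol. The saddle point has C5-C1 at 2.45 Å (bond order 0.26) and C8-C9 at 2.27 Å (bond order 0.33).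

At the saddle point the two forming bonds have come 29% of their way on the mean; its class, 258 steps computed alike, has a median of 27%, with eight of ten from 20% to 30%: this step lies at the upper edge of that span, within a point of its end. Cut in two at their median reaction energy, -43.0 kcal/mol, these steps stand so: the more downhill half has its saddle points at a median of 26%, the other half at 27%: within a point of each other: in this class the two halves do not part; this step is of the less downhill half. Its class beside two others computed alike, in the order of their median reaction energies; each gives that median and the median of how far the bonds have come at the saddle points: this step's class, 258 steps: -43.0 kcal/mol, 27%; a hetero-Diels-Alder reaction of a heterodiene with an alkene, 165 steps: -29.0 kcal/mol, 35%; a [2+2] cycloreversion of a beta-lactam to an alkene and an isocyanate, 34 steps: +13.8 kcal/mol, 66%. Eight of ten or more of the steps of this step's class keep within 7 points of its median; allow for as much on a next step of the class. On the same geometries the more reliable ωB97M-V/def2-TZVP gives this step a reaction energy of -50.4 kcal/mol. At ωB97M-V/def2-TZVP the median reaction energy for this step's class would be about -52 kcal/mol in place of -43.0 kcal/mol.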